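Bonds to make and break in `O=[C:8]1[CH2:2][C@@H:3](c2cccc(F)c2)[CH2:4]1>>O=[C:8]=[CH2:2].Fc1cccc([CH:3]=[CH2:4])c1`: C2-C3 and C4-C8 break, while C2-C8 and C3-C4 each rise to a double bond. The step drawn here, read from left to right, is a [2+2] cycloreversion of a cyclobutanone to a ketene and an alkene. The reactant is a four-membered all-carbon ring with the atoms in the order C8, C2, C3, C4. C8 is the carbonyl carbon, and its two ring neighbours are the methylene carbons C2 and C4. C3 is the ring atom that has no bond to C8. It bears one hydrogen and an aryl group, a phenyl ring with fluorine meta to the point of attachment. The two bonds that break are ring bonds with no atom in common, so the ring parts into two two-carbon units, C8 with C2 and C3 with C4. What is new in the products: C8 of the ketene bears two double bonds, one to oxygen and one to C2, and C2 ends as a terminal methylene. In the alkene, C3 is now a vinylic carbon bearing the aryl group, and C4 is a terminal methylene. On geometries from B3LYP-D3(BJ)/def2-SVP throughout: electronic energies in the gas phase, with barriers from the reactant at its lowest located minimum. This step's barrier reads 46.5 kcal/mol at M06-2X/def2-TZVP and 49.7 kcal/mol at ωB97M-V/def2-TZVP, a move by +3.2 kcal/mol. In its class, 44 steps computed alike, the same change comes to +2.2 kcal/mol in the median and to between +1.9 kcal/mol and +3.2 kcal/mol in eight of ten: this step lies at the upper edge of that span. The barrier at ωB97M-V/def2-TZVP of a next step computed alike is estimated by its barrier at M06-2X/def2-TZVP with the class's median added, give or take 1.0 kcal/mol: the sum lay that near in eight of ten or more of the steps counted. Left as it stands, this step's 46.5 kcal/mol at M06-2X/def2-TZVP lies 3.2 kcal/mol from its barrier at ωB97M-V/def2-TZVP; with the median added the sum reads 48.7 kcal/mol and misses by 1.0 kcal/mol: within the allowance. This step is itself among the 44 steps counted.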